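`[Au+:1]<-1(<-[P:3](C)(c2ccccc2)C)<-[C:2](#[C:4]1C)c1c(cc(CN2C(c3ccccc3C2=O)=O)cc1)[NH2:5]>>[Au:1]([C:2]1=[C:4]([NH2+:5]c2cc(CN3C(=O)c4c(C3=O)cccc4)ccc12)C)<-[P:3](C)(c1ccccc1)C`

Start at the far end of the drawing, at the phthalimide, a five-membered imide ring fused to a benzene ring. Its nitrogen carries a methylene link to a second benzene ring. That ring bears N5 as an amino group, and the ring carbon next door carries C2. C2-C4 is the triple bond, C4 ends in a methyl group, and both alkyne carbons are held side-on by Au1, where the walk stops. In the starting complex Au1 holds dimethylphenylphosphine. What happens here is the attack of an ortho heteroatom on an aryl alkyne bound to gold. As drawn, C4-N5 forms, and Au1-C4 breaks. The new ring in the end form is five-membered and fused to the benzene ring, with Au1 on C2 and the methyl group still on C4. Both geometries and energies were taken from OrbMol v2, a neural network potential. The whole is a singly charged cation, computed without a counterion.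

The forecaster had the structures, the type of step, the method and a remark on the start, and no number. The forecaster treated the phosphine as a spectator, a fairly strong donor that left the gold a little less electrophilic than a phosphite partner would, while the cationic metal still activated the triple bond well. The gold was pictured as already somewhat nearer C2, and the methyl group on C4 was thought to stabilise positive charge there, making C4 the electrophilic end. The forecaster counted N5 as a moderate nucleophile, an aniline nitrogen with its lone pair partly shared with the ring. The phthalimidomethyl group, para to the alkyne and meta to the amine, seemed to withdraw only slightly. The forecaster judged the main penalty geometric, as the endo closure had to reach across a rigid ortho framework with the alkyne bending inward, and it reasoned that this strain plus the lost aniline conjugation suggested a moderate barrier. It reasoned that the indole-like product gained new sigma bonds, but that its acidic ammonium nitrogen disrupted the aromaticity and no base stood by to remove a proton, and it expected modest exothermicity. At the saddle point the forming bond was judged fairly advanced, with gold slipping toward C2 and stretching Au1-C4.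

Now the calculation. OrbMol v2 approximates ωB97M-V/def2-TZVPD; a small network taught at this level on like steps corrected its electronic energies. Zero-point energy is left out of the electronic energies. Counting starts at the starting form, in gas-phase electronic energy, where nothing else is named. The step takes a climb of 14.7 kcal/mol in electronic energy to the saddle point, and it carries a barrier that comes to 16.0 kcal/mol in free energy (298 K, one atmosphere, low modes after Grimme). The barrier rests on one starting conformer. The forecast of 15.0 kcal/mol for the barrier in electronic energy ended up 0.3 kcal/mol too high. The end lies 7.6 kcal/mol below the start in electronic energy. The guess for the end minus the start in electronic energy, -7.0 kcal/mol, proved 0.6 kcal/mol too high. In free energy at 298 K, end minus start is -1.9 kcal/mol. The correction enters the electronic energy only, and the thermal terms are the potential's own. On to the geometry, bond by bond. At the saddle point C4-N5 is 2.34 Å, after the step 1.52 Å. For C4-N5 at the transition state the forecast was 2.02 Å, 0.32 Å too short. Before the step Au1-C4 is 2.29 Å, at the saddle point 2.73 Å, after the step 3.06 Å. On Au1-C4 at the transition state the forecaster named 2.80 Å, which is 0.07 Å too long. At the saddle point Au1-C2 stands at 2.11 Å; it is 2.30 Å before the step and 2.07 Å after the step. The angle Au1-C2-C4 moves from 74° before the step to 105° at the saddle and to 127° after the step. C2-C4 comes to 1.26 Å in the transition state, against 1.23 Å before the step and 1.33 Å after the step. At the saddle point Au1-P3 measures 2.30 Å; it is 2.29 Å before the step and 2.31 Å after the step. The angle P3-Au1-C2 passes from 176° in the transition state to 179° after the step. Just this step of the cycle was calculated.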